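`COC(=O)[CH:1]=[N+:7]=[N-:6].CC(C)[C:9]#[CH:2]`

The ring of atoms in which the bonds change has five members at the saddle point: C1, N7, N6, C9 and C2, taken from the reaction `COC(=O)[CH:1]=[N+:7]=[N-:6].CC(C)[C:9]#[CH:2]>>COC(=O)[C@@H:1]1[N:7]=[N:6][C:9](C(C)C)=[CH:2]1`. On the left stand two molecules. C1 carries the ester group and a hydrogen and is joined to N7, and N7 is joined to the end nitrogen N6. The other molecule ends in C2, which carries a hydrogen, and C9, which carries the isopropyl group; C2-C9 is drawn as a triple bond.

As drawn, from left to right, this step is a 1,3-dipolar cycloaddition of a diazo compound to an alkyne.

Which bonds change can be read off the drawing. On the right, C1-C2 closes one side of the ring and N6-C9 closes the other, so two new bonds form. C1-N7 drops to a single bond, and C2-C9 is drawn as a double bond. The five-membered ring of the product holds C1, still with its ester group, and C9, still with its isopropyl group.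

How high is the barrier to this step, and how far does that number differ from level to level? The saddle point and the minima on both sides were optimised at B3LYP-D3(BJ)/def2-SVP; the other levels here are single-point energies on those optimised structures. What follows is electronic energy at B3LYP-D3(BJ)/def2-SVP in the gas phase, with each barrier counted from the separated molecules, wherever nothing else is named. For the saddle point the calculation finds a 15.3 kcal/mol barrier above the separated molecules, in electronic energy at B3LYP-D3(BJ)/def2-SVP in the gas phase. The reaction itself comes out as a reaction energy of -46.7 kcal/mol between the separate, relaxed molecules of the two sides, in electronic energy at B3LYP-D3(BJ)/def2-SVP in the gas phase.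

What does M06-2X/6-31G(d) give on the same structures? Its single-point energies yield a 17.6 kcal/mol barrier above the separated molecules, in electronic energy at M06-2X/6-31G(d)//B3LYP-D3(BJ)/def2-SVP in the gas phase. For the reaction, the computed figure is a reaction energy of -51.8 kcal/mol between the separate, relaxed molecules of the two sides, in electronic energy at M06-2X/6-31G(d)//B3LYP-D3(BJ)/def2-SVP in the gas phase. And the shift against the level of the optimisation? In electronic energy in the gas phase, the change from B3LYP-D3(BJ)/def2-SVP to M06-2X/6-31G(d)//B3LYP-D3(BJ)/def2-SVP raises the barrier, counted from the separated molecules, by 2.3 kcal/mol.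

Which barrier belongs to PBE0-D3(BJ)/def2-TZVP? Its single points place the step at a 16.7 kcal/mol barrier above the separated molecules, in electronic energy at PBE0-D3(BJ)/def2-TZVP//B3LYP-D3(BJ)/def2-SVP in the gas phase. The two sides of the reaction stand at a reaction energy of -51.1 kcal/mol between the separate, relaxed molecules of the two sides, in electronic energy at PBE0-D3(BJ)/def2-TZVP//B3LYP-D3(BJ)/def2-SVP in the gas phase. How large is the shift here? In electronic energy in the gas phase, the change from B3LYP-D3(BJ)/def2-SVP to PBE0-D3(BJ)/def2-TZVP//B3LYP-D3(BJ)/def2-SVP raises the barrier, counted from the separated molecules, by 1.4 kcal/mol.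

One level remains, ωB97M-V/def2-TZVP, and the same three questions go to it. The step carries a 19.1 kcal/mol barrier above the separated molecules, in electronic energy at ωB97M-V/def2-TZVP//B3LYP-D3(BJ)/def2-SVP in the gas phase. Its reaction figure is a reaction energy of -49.0 kcal/mol between the separate, relaxed molecules of the two sides, in electronic energy at ωB97M-V/def2-TZVP//B3LYP-D3(BJ)/def2-SVP in the gas phase. Last comes the shift: in electronic energy in the gas phase, the change from B3LYP-D3(BJ)/def2-SVP to ωB97M-V/def2-TZVP//B3LYP-D3(BJ)/def2-SVP raises the barrier, counted from the separated molecules, by 3.8 kcal/mol.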